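In `FC(F)(F)[C:5]#[N+:8][O-:2]` the carbon C5 bears a trifluoromethyl group and is triply bonded to N8, which carries the formal positive charge; O2 holds the negative one. In `COC(=O)[C:7](Br)=[CH2:9]` the carbon C7 bears a bromine atom and a methyl ester group, while C9 is a plain methylene end.

The product `COC(=O)[C@:7]1(Br)[C:5](C(F)(F)F)=[N:8][O:2][CH2:9]1` tells which atoms meet. C5-C7 forms and O2-C9 forms, so a ring closes. As drawn, C5-N8 drops to a double bond and C7-C9 drops to a single bond. At the saddle point the reacting atoms form a ring of five atoms, with the ester carbonyl group s-cis to the reacting C7-C9 double bond.

How high does this saddle point lie, and above what? Before any energy is quoted a convention is needed: what follows is electronic energy at ωB97M-V/def2-TZVP on geometries from B3LYP-D3(BJ)/def2-SVP in the gas phase wherever nothing else is named, with each barrier counted from the separated molecules.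

Under that convention the climb comes out as a barrier of 12.5 kcal/mol in electronic energy above the separated molecules at ωB97M-V/def2-TZVP//B3LYP-D3(BJ)/def2-SVP in the gas phase.

What does the same saddle point give when the two partners are already in contact? From that starting point the calculation finds a barrier of 17.4 kcal/mol in electronic energy above the complex of the two partners at ωB97M-V/def2-TZVP//B3LYP-D3(BJ)/def2-SVP in the gas phase.

How far apart do the two zeros lie at the level of the geometries themselves? There, counted from the complex of the two partners the barrier in electronic energy at B3LYP-D3(BJ)/def2-SVP in the gas phase is 7.5 kcal/mol higher than counted from the separated molecules. One caution: in a basis of this size each partner borrows the other's basis functions once the two are close, which lowers the complex and the transition state by a few kcal/mol against the separated molecules (basis-set superposition).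

What do other levels make of the same structures? Side by side, keeping the structures of the saddle point and of the minima on both sides as B3LYP-D3(BJ)/def2-SVP gave them, the barrier in electronic energy above the separated molecules in the gas phase is 7.6 kcal/mol at B3LYP-D3(BJ)/def2-SVP, 11.8 kcal/mol at B3LYP-D3(BJ)/def2-TZVP, 8.2 kcal/mol at PBE0-D3(BJ)/def2-SVP, 16.2 kcal/mol at ωB97X-D/def2-TZVP and 12.5 kcal/mol at ωB97M-V/def2-TZVP.

How does each stand against the geometry's own level? For the change of basis alone, set against B3LYP-D3(BJ)/def2-SVP, B3LYP-D3(BJ)/def2-TZVP//B3LYP-D3(BJ)/def2-SVP raises the barrier, counted from the separated molecules, by 4.2 kcal/mol, both in electronic energy in the gas phase. For the other functional in the same basis, set against B3LYP-D3(BJ)/def2-SVP, PBE0-D3(BJ)/def2-SVP//B3LYP-D3(BJ)/def2-SVP moves the barrier, counted from the separated molecules, by 0.7 kcal/mol, which counts as about the same, both in electronic energy in the gas phase. For the range-separated functional, set against B3LYP-D3(BJ)/def2-SVP, ωB97X-D/def2-TZVP//B3LYP-D3(BJ)/def2-SVP raises the barrier, counted from the separated molecules, by 8.7 kcal/mol, both in electronic energy in the gas phase.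

What does a surrounding medium do to the count? For acetonitrile in the one model, going from the gas phase to a conductor-like polarizable continuum model of acetonitrile at B3LYP-D3(BJ)/def2-SVP, in electronic energy, raises the barrier, counted from the separated molecules, by 1.5 kcal/mol. In the other model of the same solvent, going from the gas phase to the SMD (solvation model based on density) continuum model of acetonitrile at B3LYP-D3(BJ)/def2-SVP, in electronic energy, raises the barrier, counted from the separated molecules, by 1.2 kcal/mol. For toluene, going from the gas phase to a conductor-like polarizable continuum model of toluene at B3LYP-D3(BJ)/def2-SVP, in electronic energy, moves the barrier, counted from the separated molecules, by 0.8 kcal/mol, which counts as about the same. With its second model, going from the gas phase to the SMD (solvation model based on density) continuum model of toluene at B3LYP-D3(BJ)/def2-SVP, in electronic energy, raises the barrier, counted from the separated molecules, by 1.2 kcal/mol.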